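Which bonds have to be made and broken in `CN1[CH2:5][C:4](C(C)(C)C)=[C:6](C)[CH2:7]1>>Cn1[cH:5][c:4](C(C)(C)C)[c:6](C)[cH:7]1.[H][H]`? H5-H7 forms, H5-C5 breaks and C7-H7 breaks.

As drawn, from left to right, this step is a loss of dihydrogen from a five-membered ring (a 1,4-elimination across the ring).

What is the molecule on the left? It is `C[C:6]1=[C:4](C(C)(C)C)[CH2:5]N(C)[CH2:7]1`, a dihydropyrrole with a methyl group on its ring nitrogen. Its ring double bond is C4-C6. As drawn, it carries no formal charge.

What stands on the right? The right side holds two molecules, each uncharged as drawn: the pyrrole `Cc1cn(C)cc1C(C)(C)C` and dihydrogen, `[H][H]`.

Where do the two atoms of dihydrogen come from? H5 is one of the two hydrogens on C5, and H7 is one of the two on C7. The new bond H5-H7 joins atoms that start on two different carbons. On the right, C5 and C7 each bear one hydrogen.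

What becomes of the ring bonds between those two carbons? In the drawing, C5-C4 rises to a double bond, and C6-C7 rises to a double bond. C4-C6 drops to a single bond.

What sits on the two inner carbons of that chain? C4 carries the tert-butyl group, and C6 carries a methyl group.

A reaction energy here is the product side's energy less the reactant side's, taken between the separate, relaxed molecules of the two sides; the geometries, the harmonic frequencies and the energies all come from one level, B3LYP-D3(BJ)/def2-SVP in the gas phase; the class is one in which one molecule becomes two; free energies are for ideal gases at 298.15 K, each species at 1 atm.

The electronic reaction energy of this step, 4.7 kcal/mol, becomes -10.0 kcal/mol in free energy: the correction amounts to -14.7 kcal/mol.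

The entropy term alone comes to -9.0 kcal/mol: two molecules move and turn freely where one did, and what was vibration is now free motion; zero-point energy and thermal enthalpy make up the other -5.7 kcal/mol of the correction.

Over all 8,144 computed steps in which one molecule becomes two, whatever their class, none larger than 24 non-hydrogen atoms, the median correction is -15.1 kcal/mol, four in five from -17.1 kcal/mol to -13.3 kcal/mol; for a similar step of a class not counted here: take 15.1 kcal/mol off its electronic reaction energy; margin 2.0 kcal/mol. The margin is too narrow for some kinds of splitting, though, which take off about 18 kcal/mol.

Within the class, over 210 counted steps, the correction has its median at -14.7 kcal/mol; -15.8 kcal/mol to -14.0 kcal/mol holds four of five; this step lies inside that range.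

The reaction energy in free energy of a further step of this class is estimated by its electronic reaction energy less 14.7 kcal/mol, the margin being 1.1 kcal/mol (how far that range reaches from its median); the two margins come from how far the corrections scatter; the error of the level itself is in neither.

Here the rule by the count of molecules yields -10.4 kcal/mol and the calculation -10.0 kcal/mol: a gap of 0.4 kcal/mol, inside that rule's margin of 2.0 kcal/mol.

With the class's median, 4.7 kcal/mol less 14.7 kcal/mol, the estimate for this step, -10.0 kcal/mol, meets the computed value to the tenth; here the class's rule comes nearer.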